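In `CCC=[C:4]=[O:1].CC(C)[C:3](C)=[C:2]=O>>CC/C=[C:4]1\[O:1][C:2](=O)[C@@:3]1(C)C(C)C`, the bonds to be made are C3-C4 and C2-O1, and the bonds that lose order are C3-C2 and C4-O1. As drawn, from left to right, this step is a [2+2] cycloaddition of two ketenes to a 4-alkylidene beta-lactone (the diketene type).

The molecule `CCC=[C:4]=[O:1]` is a ketene with one substituent. Its terminal carbon carries an ethyl group and a hydrogen and is joined by a double bond to C4, the central ketene carbon, which holds O1 by a further double bond. The molecule `C[C:3](=[C:2]=O)C(C)C` is a disubstituted ketene. Its terminal carbon, C3, carries a methyl group and an isopropyl group and is joined by a double bond to C2, the central ketene carbon, whose other double bond runs to an unlabelled oxygen.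

The two partners react through different pairs of atoms. The ethyl-substituted ketene supplies C4 and O1, the atoms of its carbon-oxygen double bond; the disubstituted ketene supplies C3 and C2, the atoms of its carbon-carbon double bond. The new bond C3-C4 joins the terminal carbon of the disubstituted ketene to the central carbon of its partner. The new bond C2-O1 joins the central carbon of the disubstituted ketene to the oxygen of its partner. C3-C2 drops to a single bond, and C4-O1 drops to a single bond.

The product `CC/C=[C:4]1\[O:1][C:2](=O)[C@@:3]1(C)C(C)C` contains a new four-membered ring of C4, O1, C2 and C3. C2 is now a ring carbonyl carbon, C4 bears an exocyclic double bond to the ethyl-substituted carbon, and C3 is a quaternary stereocentre bearing the methyl and isopropyl groups.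

Geometries from B3LYP-D3(BJ)/def2-SVP; on them electronic energies in the gas phase, barriers from the separated molecules. The barrier of this step: 23.9 kcal/mol at B3LYP/def2-SVP; 16.1 kcal/mol at B3LYP-D3(BJ)/def2-SVP; the move, -7.8 kcal/mol. Over 266 steps of the class, computed alike, that change has a median of -6.1 kcal/mol; its middle eight tenths run from -7.6 kcal/mol to -4.8 kcal/mol: this step lies under the lower end of that span. A next step of this class computed alike: its barrier at B3LYP/def2-SVP plus the class's median, give or take 1.5 kcal/mol, is what to expect at B3LYP-D3(BJ)/def2-SVP: it held in eight of ten or more of these steps. This step's own sum, 17.8 kcal/mol, misses its barrier at B3LYP-D3(BJ)/def2-SVP by 1.7 kcal/mol: more than the allowance.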